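I start from what is drawn: `C[C:5]#[N+:1][O-:9].COC(=O)C1=CC(=O)[CH:6]=[CH:3]C1=O>>COC(=O)C1=CC(=O)[C@H:6]2[O:9][N:1]=[C:5](C)[C@H:3]2C1=O`. I take the left side apart, one partner at a time. C5 carries a methyl group and stands in a triple bond to N1. N1 carries O9, with a formal plus charge on N1 and a formal minus charge on O9. That is the whole small partner: a chain of C5, N1 and O9, with the methyl group on its carbon end.

Now the ring partner. It is a ring of six atoms with two carbonyl groups in it. C3 and C6 are joined by a double bond, and each bears one hydrogen. Each has a carbonyl carbon as its other ring neighbour. The ester group stands on the ring carbon beyond the carbonyl next to C3, and that ring carbon holds the second ring double bond.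

Now the right side. C5 is bonded to C3, and O9 is bonded to C6. Two bonds form: C5-C3 and O9-C6. C3-C6 drops to a single bond. C5-N1 is drawn there as a double bond. The right-hand structure holds a new ring of five atoms, and the ring of six stays. The methyl group stays on C5.

As drawn, from left to right, this step is a 1,3-dipolar cycloaddition of a nitrile oxide to an alkene.

I have two things to settle: where the transition state lies and how high it stands. I fix the terms now. Barriers are counted from the complex of the two partners; unless something else is named they are given in electronic energy, in the gas phase, at B3LYP-D3(BJ)/def2-SVP. Bond orders are Wiberg bond orders in the IAO basis.

I begin at the reactant end and watch the pairs C5 and C3, O9 and C6. Once 4% of the stretch of the path in which the bonds change lies behind, the electronic energy at B3LYP-D3(BJ)/def2-SVP in the gas phase has come to 7.2 kcal/mol above the complex of the two partners; C5-C3 measures 2.60 Å (bond order 0.05), O9-C6 measures 2.52 Å (0.06).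

Next I look for the saddle point. Where does the transition state lie? The transition state comes at 41% of the stretch of the path in which the bonds change. How high does it stand? The calculation gives a 15.0 kcal/mol barrier above the complex of the two partners, in electronic energy at B3LYP-D3(BJ)/def2-SVP in the gas phase. Beside that number stands a 16.5 kcal/mol barrier above the complex of the two partners, in electronic energy at ωB97M-V/def2-TZVP//B3LYP-D3(BJ)/def2-SVP in the gas phase. Is this transition state early or late? At the transition state the two forming bonds stand, on average, at 32% of their change in bond order; under 40% counts as early and over 60% as late, so it is early; the per cent of the stretch measures something else, the place on the way. The path runs in one stage.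

Now I go past the saddle point. The atoms to check are again C5 and C3, O9 and C6. Once 96% of the stretch of the path in which the bonds change lies behind, the electronic energy at B3LYP-D3(BJ)/def2-SVP in the gas phase has come to 15.1 kcal/mol below the complex of the two partners; C5-C3 measures 1.57 Å (bond order 0.91), O9-C6 measures 1.63 Å (0.81).

The point at 96% of that stretch is not the path's end: its energy stands 6.1 kcal/mol above the minimum at the product end of the path. The calculation finds a reaction energy between the minima at the two ends of the path, in electronic energy at B3LYP-D3(BJ)/def2-SVP in the gas phase that comes to -21.2 kcal/mol. B3LYP-D3(BJ)/def2-SVP puts this step's reaction energy too high: on the same geometries ωB97M-V/def2-TZVP gives -31.7 kcal/mol.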